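What lay before the forecaster was the pair of drawn structures, the list of bonds that change, and the level and medium of the calculation; no energy, length or bond order was available to it. The reaction is `O[CH:8]=[CH2:9].N#C[C:7]1([CH3:2])O[CH2:4]1>>N#C[C:7](O[CH2:4][CH:8](O)[CH3:9])=[CH2:2]`, and partner A is `[CH3:2][C:7]1(C#N)[CH2:4]O1`, which bears H2, C2, C4 and C7, and partner B is `[CH2:9]=[CH:8]O`, which bears C8 and C9. As drawn, partner A is a three-membered ring of one oxygen and two carbons, C4 and C7, with C7 carrying both a cyano group and the methyl group of C2. Partner B is an alkene whose carbon C8 bears a hydroxyl group. H2 leaves C2, the C9-H2 bond forms, the C4-C7 bond breaks, and the C8-C4 bond forms. The ring oxygen remains attached to both C4 and C7, and C7-C2 rises to a double bond while C8-C9 drops to a single bond. The reacting atoms form a ring of six at the transition state.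

The forecaster reasoned that opening the small ring and creating an alkene conjugated with the cyano group should push the step forward. Against this, it reasoned that cleaving a carbon-carbon single bond while a methyl hydrogen is being pulled away would be costly. The cyano and hydroxyl groups were thought to help only slightly, and the forecaster judged the alkene partner to be a poor acceptor for such a transfer. From these considerations it expected a high barrier. The forecaster assumed that an energy-releasing step with heavy bond reorganisation should have a balanced saddle point. It pictured the ring bond as greatly stretched, and it expected H2 to lie about midway between its two carbons.

The optimised saddle point has a single imaginary frequency of 836i cm-1. Turning to the hydrogen in flight, the structure shows a C2-H2 distance of 1.62 Å at the transition state and a C9-H2 distance of 1.22 Å. For the new bond to hydrogen, the forecast of 1.45 Å for C9-H2 is 0.23 Å longer than the calculated value. The ring bond starts from a C4-C7 distance of 1.48 Å at the reactant end of the path and reaches a C4-C7 distance of 1.76 Å at the transition state. The forecast of 2.15 Å for C4-C7 is 0.39 Å longer than the calculated value. The other carbon-carbon contact stands at a C8-C4 distance of 2.33 Å.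

How far each bond has come is a matter of bond orders, and by bond order is meant the Wiberg bond order in the IAO basis, by charge the IAO charge, at B3LYP-D3(BJ)/def2-SVP. On that scale C2-H2 has covered 72% of the way to its product bond order at the transition state, and C9-H2 has covered 69% of the way to its product bond order. For the two carbon-carbon bonds, C4-C7 has covered 43% of the way to its product bond order, while C8-C4 has covered 33% of the way to its product bond order. Over the whole set, on average the four forming and breaking bonds stand at 54% of their change in bond order. As to where the saddle point lies, the blind forecast that the transition state would be central holds: this is a central transition state.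

The energies remain, with one convention: unless something else is named, an energy here is an electronic energy at M06-2X/def2-TZVP on geometries from B3LYP-D3(BJ)/def2-SVP in the gas phase, and a barrier is counted from the separated molecules. Splitting the climb between the two molecules, the analysis assigns 77.8 kcal/mol of electronic energy to distort partner A into its transition-state shape at B3LYP-D3(BJ)/def2-SVP in the gas phase. The alkene needs 18.6 kcal/mol of electronic energy to distort partner B into its transition-state shape at B3LYP-D3(BJ)/def2-SVP in the gas phase. Set against these costs is an electronic interaction energy of -41.0 kcal/mol between the two distorted partners at the transition state at B3LYP-D3(BJ)/def2-SVP in the gas phase. At the level of the geometry optimisation this corresponds to a 55.5 kcal/mol barrier in electronic energy above the separated molecules at B3LYP-D3(BJ)/def2-SVP in the gas phase. A single-point evaluation yields a 66.6 kcal/mol barrier in electronic energy above the separated molecules at ωB97M-V/def2-TZVP//B3LYP-D3(BJ)/def2-SVP in the gas phase. The reference value of this discussion is a 65.1 kcal/mol barrier in electronic energy above the separated molecules at M06-2X/def2-TZVP//B3LYP-D3(BJ)/def2-SVP in the gas phase. On the height of the step, the blind forecast of 45.0 kcal/mol for the barrier in electronic energy above the separated molecules at M06-2X/def2-TZVP//B3LYP-D3(BJ)/def2-SVP in the gas phase lies 20.1 kcal/mol under the calculated value.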